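`COC[C:8](=[CH2:3])[CH2:9][N+:4](C)(C)[O-:2]`

N4 carries two methyl groups and O2, and the drawing gives it a formal positive charge and O2 a formal negative one. C9, a methylene group, joins N4 to C8. C8 bears a methoxymethyl group and is double-bonded to C3, a methylene end.

What has to change on the way from `[CH2:3]=[C:8](COC)[CH2:9][N+:4](C)(C)[O-:2]` to `[CH2:9]=[C:8](COC)[CH2:3][O:2][N:4](C)C`? O2 stays on N4 and gains C3 as a partner, so C3-O2 forms and C9-N4 breaks. In the same step C8-C9 rises to a double bond and C3-C8 drops to a single bond. The methoxymethyl group stays on C8, and the product is drawn with no formal charges.

Where do the structures of this step come from? The saddle point and the minima on both sides were optimised at B3LYP-D3(BJ)/def2-SVP in the gas phase. Every other level in this account is a single point on these structures.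

How high is the saddle point at each level? What follows is electronic energy at B3LYP-D3(BJ)/def2-SVP in the gas phase wherever nothing else is named, with each barrier counted from the reactant at its lowest located minimum. The geometry's own level gives a 14.7 kcal/mol barrier in electronic energy above the reactant at its lowest located minimum at B3LYP-D3(BJ)/def2-SVP in the gas phase. The first single point comes to a 16.9 kcal/mol barrier in electronic energy above the reactant at its lowest located minimum at B3LYP/6-31G(d)//B3LYP-D3(BJ)/def2-SVP in the gas phase. The second brings a 17.1 kcal/mol barrier in electronic energy above the reactant at its lowest located minimum at B3LYP-D3(BJ)/def2-TZVP//B3LYP-D3(BJ)/def2-SVP in the gas phase. The third carries a 26.5 kcal/mol barrier in electronic energy above the reactant at its lowest located minimum at M06-2X/6-311+G(d,p)//B3LYP-D3(BJ)/def2-SVP in the gas phase.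

What separates product and reactant at these levels? The geometry's own level has a reaction energy in electronic energy between the separate, relaxed molecules of the two sides at B3LYP-D3(BJ)/def2-SVP in the gas phase that comes to -14.9 kcal/mol. The single points, in the same order, open with a reaction energy in electronic energy between the separate, relaxed molecules of the two sides at B3LYP/6-31G(d)//B3LYP-D3(BJ)/def2-SVP in the gas phase that comes to -15.9 kcal/mol. Next stands a reaction energy in electronic energy between the separate, relaxed molecules of the two sides at B3LYP-D3(BJ)/def2-TZVP//B3LYP-D3(BJ)/def2-SVP in the gas phase that comes to -10.9 kcal/mol. The series closes with a reaction energy in electronic energy between the separate, relaxed molecules of the two sides at M06-2X/6-311+G(d,p)//B3LYP-D3(BJ)/def2-SVP in the gas phase that comes to -10.3 kcal/mol.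

How far does the barrier at each single point stand from the barrier at the geometry's own level? Taking the levels in the same order, going from B3LYP-D3(BJ)/def2-SVP to B3LYP/6-31G(d)//B3LYP-D3(BJ)/def2-SVP, in electronic energy in the gas phase, raises the barrier, counted from the reactant at its lowest located minimum, by 2.2 kcal/mol. For the second single point, going from B3LYP-D3(BJ)/def2-SVP to B3LYP-D3(BJ)/def2-TZVP//B3LYP-D3(BJ)/def2-SVP, in electronic energy in the gas phase, raises the barrier, counted from the reactant at its lowest located minimum, by 2.4 kcal/mol. For the third, going from B3LYP-D3(BJ)/def2-SVP to M06-2X/6-311+G(d,p)//B3LYP-D3(BJ)/def2-SVP, in electronic energy in the gas phase, raises the barrier, counted from the reactant at its lowest located minimum, by 11.8 kcal/mol.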